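Let us put the step on the board: `C[SiH2:3][O:2]/[CH:6]=[CH:7]\[C:9](C)=[O:5]>>C[SiH2:3][O:5]/[C:9](C)=[CH:7]\[CH:6]=[O:2]`. We have one bond to make, O5-Si3, and one bond to break, O2-Si3. Si3 starts on O2 and ends on O5, carrying its methyl group and its two hydrogens across. Between those two oxygens lies a chain of three carbons, C6, C7 and C9, and its bonds have to reorganise as well: C7-C6 drops to a single bond, C9-C7 rises to a double bond, O5-C9 drops to a single bond, and C6-O2 rises to a double bond. As drawn, from left to right, this step is a 1,5-shift of a silyl group between the two oxygens of a silyl enol ether of a 1,3-dicarbonyl compound.

We have the saddle point and the minima on both sides from one optimisation at B3LYP-D3(BJ)/def2-SVP, and every other level we look at is a single point on those geometries. What does each of the other levels do to the barrier of this step? And what height does each of them give? Throughout, energies are given in electronic energy at B3LYP-D3(BJ)/def2-SVP in the gas phase, unless something else is named, and a barrier is counted from the reactant at its lowest located minimum.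

We begin with the functional of the geometry on its own basis set, with the dispersion term left out. In electronic energy in the gas phase, the change from B3LYP-D3(BJ)/def2-SVP to B3LYP/def2-SVP//B3LYP-D3(BJ)/def2-SVP moves the barrier, counted from the reactant at its lowest located minimum, by 0.3 kcal/mol, which counts as about the same. Now we take a different functional, with its dispersion term, on that basis set. In electronic energy in the gas phase, the change from B3LYP-D3(BJ)/def2-SVP to PBE0-D3(BJ)/def2-SVP//B3LYP-D3(BJ)/def2-SVP lowers the barrier, counted from the reactant at its lowest located minimum, by 1.6 kcal/mol. Last, we keep this new functional and take a different basis set. In electronic energy in the gas phase, the change from B3LYP-D3(BJ)/def2-SVP to PBE0-D3(BJ)/def2-TZVP//B3LYP-D3(BJ)/def2-SVP lowers the barrier, counted from the reactant at its lowest located minimum, by 1.3 kcal/mol.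

With the shifts on the board, we can write the heights beside them, in the same order of levels, starting from the geometry's own level. There the calculation gives a barrier in electronic energy above the reactant at its lowest located minimum at B3LYP-D3(BJ)/def2-SVP in the gas phase that comes to 6.0 kcal/mol. Next to the first shift we write a barrier in electronic energy above the reactant at its lowest located minimum at B3LYP/def2-SVP//B3LYP-D3(BJ)/def2-SVP in the gas phase that comes to 6.3 kcal/mol. Next to the second stands a barrier in electronic energy above the reactant at its lowest located minimum at PBE0-D3(BJ)/def2-SVP//B3LYP-D3(BJ)/def2-SVP in the gas phase that comes to 4.4 kcal/mol. Next to the third stands a barrier in electronic energy above the reactant at its lowest located minimum at PBE0-D3(BJ)/def2-TZVP//B3LYP-D3(BJ)/def2-SVP in the gas phase that comes to 4.7 kcal/mol.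

One more question for the board: what separates the two sides of the step in energy? For the two sides we note a reaction energy of 0.4 kcal/mol in electronic energy between the separate, relaxed molecules of the two sides at B3LYP-D3(BJ)/def2-SVP in the gas phase. Going on through the levels, we write a reaction energy of 0.6 kcal/mol in electronic energy between the separate, relaxed molecules of the two sides at B3LYP/def2-SVP//B3LYP-D3(BJ)/def2-SVP in the gas phase. Beside that goes a reaction energy of 0.4 kcal/mol in electronic energy between the separate, relaxed molecules of the two sides at PBE0-D3(BJ)/def2-SVP//B3LYP-D3(BJ)/def2-SVP in the gas phase. The last entry is a reaction energy of 0.5 kcal/mol in electronic energy between the separate, relaxed molecules of the two sides at PBE0-D3(BJ)/def2-TZVP//B3LYP-D3(BJ)/def2-SVP in the gas phase.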